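Question: for the ring closure `C[C:3](=[O:4])/[C:2](C)=[CH:9]/C>>C[C:3]1=[C:2](C)[CH:9](C)[O:4]1`, what would be forecast from the structures alone for the barrier, for the forming bond at the transition state and for the position of that transition state, and what does the calculation give?

The forecaster could see the two drawn structures, the list of bonds that change, and the level and medium asked for. It could see none of the calculated numbers. The open-chain reactant `C/[CH:9]=[C:2](\C)[C:3](C)=[O:4]` carries a carbonyl group, C3 and O4, next to a carbon-carbon double bond between C2 and C9. In the product `C[C:3]1=[C:2](C)[CH:9](C)[O:4]1` these four atoms make up a ring. C9-O4 forms. C2-C9 drops to a single bond, C3-C2 rises to a double bond, and C3-O4 drops to a single bond. Each of the three ring carbons keeps its methyl group.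

The forecaster reasoned that the open chain holds a strong carbon-oxygen double bond in conjugation with the alkene. It reasoned that the small ring gives this up for a single carbon-oxygen bond in a tight frame. The closure was therefore expected to cost energy overall. From that, the forecaster inferred that the transition state should lie toward the product side and should look like the ring. The forecaster thought that the methyl groups would leave the character of the step unchanged. A stabilized starting material and a costly ring should, in the forecaster's view, put the barrier high. The forming bond was expected to be already short at the transition state, since the ring should by then be closing.

Now the calculation. On the course of the reaction, the path has a single stage. The reacting atoms form a ring of four at the transition state, where the calculation gives C9-O4 measuring 1.98 Å at the transition state; the finished ring has C9-O4 measuring 1.48 Å at the product end of the path. For what comes next, the bond orders are of Wiberg's kind, in the IAO basis and the charges are IAO charges, at B3LYP-D3(BJ)/def2-SVP. The calculation gives C9-O4 with a bond order of 0.52 at the transition state, and C9-O4 stands at 54% of its change in bond order. Around the ring it gives C2-C9 with a bond order of 1.23, C3-C2 with a bond order of 1.45 and C3-O4 with a bond order of 1.34. The charges at the two ends of the new bond can be looked at as well. The calculation puts -0.08 e on C9 at the reactant end of the path and -0.42 e on O4. At the saddle point it puts 0.10 e on C9 at the transition state and -0.46 e on O4.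

The question of energy comes next, and a convention is needed: unless something else is named, an energy here is an electronic energy at ωB97M-V/def2-TZVP on geometries from B3LYP-D3(BJ)/def2-SVP in the gas phase, and a barrier is counted from the minimum at the reactant end of the path. For the closure as a whole the calculation gives a reaction energy of 21.2 kcal/mol in electronic energy between the minima at the two ends of the path at ωB97M-V/def2-TZVP//B3LYP-D3(BJ)/def2-SVP in the gas phase. For the climb, on this one geometry the barrier in electronic energy above the minimum at the reactant end of the path in the gas phase comes to 49.5 kcal/mol at B3LYP-D3(BJ)/def2-SVP, 51.9 kcal/mol at M06-2X/def2-TZVP and 49.2 kcal/mol at ωB97M-V/def2-TZVP.

The verdicts come guess by guess. On the length of the forming bond, the blind forecast of 1.98 Å for C9-O4 at the transition state came out exactly right, which counts as a hit. On where the transition state lies along the path, the blind forecast that the transition state would be late does not hold: this is a central transition state. On the height of the climb, the blind forecast of 43.0 kcal/mol for the barrier in electronic energy above the minimum at the reactant end of the path at ωB97M-V/def2-TZVP//B3LYP-D3(BJ)/def2-SVP in the gas phase came out 6.2 kcal/mol too low.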